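I begin with the drawing: `O(C)c1ccc(OC)c(/[CH:8]=[CH:3]/C(/C=C/c2ccc(Oc3ncnc4c(C)cccc43)cc2)=O)c1.[cH:9]1[cH:6]o[cH:7][cH:2]1>>O(C)c1ccc(c(c1)[C@@H:8]1[C@@H:7]2O[C@H:6]([C@H:3]1C(=O)/C=C/c1ccc(cc1)Oc1ncnc3c1cccc3C)[CH:9]=[CH:2]2)OC`

On the left stand the substrate and the furan. The substrate has a ketone between two alkenes. The reacting alkene is C8-C3. C8 bears the dimethoxyphenyl ring, and C3 is bonded to the carbonyl carbon. The furan is a five-membered ring with one oxygen. Its carbons run C7, C2, C9, C6, and the oxygen joins C6 to C7.

Now the right side. Two bonds form: C8-C7 and C3-C6. C8-C3 becomes single. C7-C2 and C9-C6 drop to single bonds, and C2-C9 rises to a double bond. The product has a six-membered carbon ring with an oxygen bridge across it. I fix that picture and move on.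

This is a Diels-Alder reaction.

Next comes the forecast. The forecaster had the drawings, the changing bonds, the method and what was asked, but no number. The forecaster reasoned that the furan would be a poor diene. It argued that the reaction would sacrifice the stabilisation of its ring. The forecaster thought the ketone would not activate the alkene strongly. It expected the dimethoxyphenyl ring to donate into the same conjugated system. The forecaster judged that this conjugation and the substitution at C8 would raise the barrier over that of a simple enone.

The two forming bonds come next in that reasoning. The forecaster argued that the ketone would polarise the alkene. C8 should be the electrophilic end, and C3 should gain negative charge. Electron flow from the furan should then favour bonding between C7 and C8. C8-C7 should be the shorter forming bond, and C3-C6 should remain clearly longer. The forecaster concluded that the aryl group at C8 would limit this inequality and would not reverse it.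

I turn to the calculation. The origin of geometries and energies is a neural network potential, OrbMol v2. The potential imitates ωB97M-V with def2-TZVPD. A small network taught on related steps at the potential's target DFT level corrected geometries and energies alike. Gas-phase electronic energy is meant, counted from the separate molecules.

Height comes first. The computation gives a barrier of 20.6 kcal/mol. The blind forecast of 21.0 kcal/mol for the barrier lies 0.4 kcal/mol over the calculated value. The path began from one starting conformer.

Then the balance of the step. The step has an energy of reaction of -17.1 kcal/mol between the separate, relaxed molecules of the two sides.

I want the bonds now. GFN2-xTB provided both the charges and the Wiberg bond orders. The alkene of the substrate shows a C8-C3 bond order of 1.41 in the transition structure. The furan ring shows a C7-C2 bond order of 1.32, a C2-C9 bond order of 1.55 and a C9-C6 bond order of 1.31. The forming bonds carry a C8-C7 bond order of 0.36 and a C3-C6 bond order of 0.35.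

Lengths remain. The finished bonds come out with C8-C7 of length 1.57 Å at the product end, and with C3-C6 of length 1.55 Å in the path's last minimum.

I go to the saddle point for the last two numbers. Its structure has a C8-C7 separation of 2.12 Å at the saddle point. The guess of 2.08 Å for C8-C7 is 0.04 Å shorter than the calculated value. The partner bond shows a C3-C6 separation of 2.12 Å at the saddle. The forecast of 2.50 Å for C3-C6 is 0.38 Å longer than the calculated value. The carbonyl group on the alkene lies under the diene (endo), and the other approach is not told here.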